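`[H]/[N:7]=[C:3](\C)[O:9][N:6]=C`

Four atoms make up the ring in which everything changes: C3, O9, N6 and N7. The step is `[H]/[N:7]=[C:3](\C)[O:9][N:6]=C>>C=[N:6][NH:7][C:3](C)=[O:9]`.

Which bonds does the drawing alter? In the reactant `[H]/[N:7]=[C:3](\C)[O:9][N:6]=C`, C3 holds O9 by a single bond and N7 by a double bond, and O9 is tied to N6. In the product `C=[N:6][NH:7][C:3](C)=[O:9]`, N6 sits on N7. So N6-N7 forms and O9-N6 breaks. Within the same ring, C3-O9 rises to a double bond and C3-N7 drops to a single bond.

Which groups stand around the ring? C3 bears a methyl group. N7 bears one hydrogen on both sides of the equation. N6 keeps its double bond to a methylene carbon throughout. The atom that changes its neighbour is N6, held by O9 in the reactant and by N7 in the product, while C3 stays bonded to both.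

How close is N6 to each of its two neighbours at the saddle point? The optimised geometry shows 2.13 Å for N6-N7 and 2.06 Å for O9-N6 at the transition state.

Distances alone leave open how much bonding remains, and a word on terms is needed here: by bond order is meant the Wiberg bond order in the IAO basis, by charge the IAO charge, at B3LYP-D3(BJ)/def2-SVP on the data set's geometries. The calculation gives an N6-N7 bond order of 0.41 at the transition state and an O9-N6 bond order of 0.41.

How far has each bond come, set against its values in the reactant and the product? On the new bond, N6-N7 has made 36% of its change in bond order at the transition state; on the old one, O9-N6 has made 60% of its change in bond order. O9-N6 is further along than N6-N7 at the transition state.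

What of the two bonds from C3? The calculation gives a C3-O9 bond order of 1.38 at the transition state and a C3-N7 bond order of 1.56.

Does the saddle point look like one side or the other? By the calculation, the two forming and breaking bonds have made 48% of their change in bond order on average, and this is a central transition state.

Where does the charge sit while N6 is held by both neighbours? The calculation finds N6 with a charge of -0.03 e at the transition state, O9 with a charge of -0.42 e and N7 with a charge of -0.44 e.

Now the energies, with their convention given once: what follows is electronic energy at B3LYP-D3/TZVP in the gas phase wherever nothing else is named, with each barrier counted from the reactant as the data set optimised it on its own. The energies are the RGD1 data set's own, at B3LYP-D3/TZVP; the set assigned the saddle point to this reaction with a trained classifier and reports no path followed from it at a DFT level; bond orders and charges are ours, at B3LYP-D3(BJ)/def2-SVP on the data set's geometries.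

How high is the barrier? The calculation gives a barrier of 40.5 kcal/mol in electronic energy at B3LYP-D3/TZVP in the gas phase (above the reactant as the data set optimised it on its own).

How do the two sides compare? The calculation gives a reaction energy of -29.7 kcal/mol in electronic energy at B3LYP-D3/TZVP in the gas phase (between the molecules of the two sides, each as the data set optimised it on its own).

And the way back? For the back reaction the calculation gives a reverse barrier of 70.2 kcal/mol in electronic energy at B3LYP-D3/TZVP in the gas phase (above the product as the data set optimised it on its own).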